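`C=[CH:2][C@H:5]1C[C@@H:4](N)[C:1]1=O`

The forecaster thought of the C4-C1 bond as the weakest link in the ring. Let us put the structure on the board and see where that thought comes from. The reactant is `C=[CH:2][C@H:5]1C[C@@H:4](N)[C:1]1=O`, a four-membered ring ketone. C1 is the carbonyl carbon. On one side of it sits C4, which bears the amino group; on the other side sits C5, which bears the vinyl group through C2. The product is `C=[CH:2][C:1](=O)[C@H:5]1C[C@H:4]1N`, a three-membered ring with the amino group on C4 and an acyl group on C5. Between the two drawings four bonds change. C4-C1 breaks and C5-C2 breaks; C4-C5 forms and C1-C2 forms. The four reacting atoms make a ring of four at the transition state.

Now the forecaster's reasoning. The forecaster argued that stretching C4-C1 would put radical character on the acyl carbon and on C4. It reasoned that the acyl carbon could tolerate this and that the lone pair of the amino group would stabilise C4. From that it expected C4-C1 to be very long at the transition state. The forecaster pictured C1 only beginning to approach C2 there, so that C1-C2 should be the longer of these two distances. On the look of the transition state, the forecaster reasoned that one small ring would be exchanged for another and that the ketone would gain conjugation with the alkene. It concluded that the product should lie somewhat below the reactant, and that the transition state should therefore be central. For the barrier, the forecaster assumed that two bonds would be largely broken before the new ones are made, so it expected a real cost despite the help from the amino group.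

We turn to the saddle point itself, geometry to begin with. The calculation gives lengths of 2.24 Å for C4-C5 and 1.63 Å for C1-C2 and 1.95 Å for C4-C1 and 2.12 Å for C5-C2 at the transition state. Among these, C1-C2 at the transition state, 1.63 Å, is shorter than C4-C1, 1.95 Å. Before we speak of how much bonding sits in each contact, one convention: by bond order is meant the Wiberg bond order in the IAO basis, by charge the IAO charge, at B3LYP-D3(BJ)/def2-SVP on the data set's geometries. For the two forming bonds, the bond order of C1-C2 at the transition state, 0.74, is larger than that of C4-C5, 0.14. For the two breaking bonds, the bond order of C5-C2 at the transition state, 0.34, is smaller than that of C4-C1, 0.45. In terms of progress, C1-C2 has made 70% of its change in bond order at the transition state, and C4-C5 has made 14% of its change in bond order. For the vinyl carbon and its two partners, at the transition state, C1-C2 and C5-C2 are about equally far along. Over the whole set, on average the four forming and breaking bonds stand at 51% of their change in bond order at the transition state, and the calculation gives a synchronicity of 0.76 at the transition state.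

Now we need the energies, and a word on how they are counted: what follows is electronic energy at B3LYP-D3/TZVP in the gas phase wherever nothing else is named, with each barrier counted from the reactant as the data set optimised it on its own. Bond orders and charges are ours, at B3LYP-D3(BJ)/def2-SVP on the geometries of the RGD1 data set; the energies are that set's own, at B3LYP-D3/TZVP; the set assigned the saddle point to this reaction with a trained classifier, and it reports no path followed from it at a DFT level. For the forward direction the calculation gives a 78.9 kcal/mol barrier in electronic energy at B3LYP-D3/TZVP in the gas phase (above the reactant as the data set optimised it on its own). Between the two sides it gives a reaction energy of -1.5 kcal/mol in electronic energy at B3LYP-D3/TZVP in the gas phase (between the molecules of the two sides, each as the data set optimised it on its own). For the way back it gives an 80.4 kcal/mol reverse barrier in electronic energy at B3LYP-D3/TZVP in the gas phase (above the product as the data set optimised it on its own).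

With all of this on the board we go through the items one at a time. On the breaking ring bond: the blind forecast of 2.30 Å for C4-C1 at the transition state came out 0.35 Å too long. On the bond from the carbonyl carbon to the vinyl carbon: the forecast of 2.50 Å for C1-C2 came out 0.87 Å too long. On the position of the transition state: the blind forecast that the transition state would be central holds: this is a central transition state. On the height of the barrier: the blind forecast of 38.0 kcal/mol for the barrier in electronic energy at B3LYP-D3/TZVP in the gas phase (above the reactant as the data set optimised it on its own) came out 40.9 kcal/mol too low.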